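`[CH:7]#[N+:9][CH2-:1].COC(=O)OC[C:6]#[CH:4]>>COC(=O)OC[C:6]1=[CH:4][CH:7]=[N:9][CH2:1]1`

`c1ccc([C:7]#[N+:9][CH2-:1])cc1.COC(=O)OC[C:6]#[CH:4]>>COC(=O)OC[C:6]1=[CH:4][C:7](c2ccccc2)=[N:9][CH2:1]1`

Each of the two reactions drawn here, read from left to right, is a 1,3-dipolar cycloaddition of a nitrile ylide to an alkyne.

The hydrogen member and the phenyl member share one alkyne, propargyl methyl carbonate. Its terminal carbon C4 carries a hydrogen, and its inner carbon C6 carries a methylene joined through oxygen to the methyl carbonate group. The other partner in each case is a nitrile ylide, a chain of three atoms: C7, the positively charged N9, and the methylene end C1, which bears the formal negative charge.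

Two bonds form, the same two in both reactions: C7-C4 and C1-C6. No bond is drawn as breaking. C4-C6, a triple bond in the alkyne, is drawn as a double bond in the product. The carbon-nitrogen triple bond of the ylide is also drawn as a double bond there.

The one group that is changed sits on C7: a hydrogen in the hydrogen member, a phenyl ring in the phenyl member. C7 is itself a reacting atom, one that takes a new bond, C7-C4.

Each product is a five-membered ring holding one nitrogen. In it, C1 is the ring methylene between N9 and C6. The carbonate side chain stays on C6, and the hydrogen or the phenyl ring stays on C7.

A gap is called only where it is larger than 1.0 kcal/mol; the numbers compared are electronic energies at B3LYP-D3(BJ)/def2-SVP; one set of geometries, from the gas phase, serves both media; the zero of both barriers is the separated molecules.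

The hydrogen member's barrier stands at 4.4 kcal/mol and the phenyl member's at 2.9 kcal/mol in the gas phase; between the two lies a gap of 1.5 kcal/mol, the phenyl member being the lower.

In a conductor-like polarizable continuum model of toluene one finds a barrier of 5.1 kcal/mol for the hydrogen member and of 3.4 kcal/mol for the phenyl member, a gap of 1.7 kcal/mol with the phenyl member as the lower.

Between the gas phase and the conductor-like model of toluene the two barriers move by +0.7 kcal/mol (the hydrogen member) and +0.5 kcal/mol (the phenyl member); the phenyl member's barrier less the hydrogen member's makes a gap of -1.5 kcal/mol before the change and of -1.7 kcal/mol after, a move of 0.2 kcal/mol.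

Taking the counted pairs of the class together, 242 pairs of 245 reactions, a barrier's move has a median size of 1.0 kcal/mol, a gap's move one of 0.2 kcal/mol, and eight of ten gaps move by no more than 0.5 kcal/mol; 167 of the pairs have a gap that is called in the gas phase: in the conductor-like model of toluene the order is kept in 159 of these, turned round in none and too close to call in 8; the class's count takes in this pair too.

When a further pair of the class is taken up, carry the gap over from the gas phase to the conductor-like model of toluene unchanged and allow 0.5 kcal/mol, which covers eight cases of ten; a barrier by itself moves by 1.0 kcal/mol in the median, at least twice as far as a gap (0.2 kcal/mol); these numbers are on the change of medium alone, not on how true the continuum model is.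

This pair's own move of the gap, 0.2 kcal/mol, lies within the 0.5 kcal/mol that covers eight cases of ten; the pair's order holds: the phenyl member has the lower barrier in the gas phase and in the conductor-like model of toluene.

How often such an estimate holds was counted on some computed cases of the class; for further cases it may hold less often.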